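Let us write the step on the board, `C[C:6](=[S:3])[O:9][c:4]1cccc(-c2ccccc2F)c1>>C[C:6]([S:3][c:4]1cccc(-c2ccccc2F)c1)=[O:9]`, and read off the bonds: C4-S3 has to form and C4-O9 has to break. At C6, O9-C6 rises to a double bond and C6-S3 drops to a single bond. C4, a ring carbon, trades O9 for S3 as its neighbour, and the methyl group stays on C6. The step drawn here, read from left to right, is a 1,3 shift of an aryl group from oxygen to sulfur in O-aryl thiono compounds.

How high is the climb, and what do we mean when we say "the barrier" of this one saddle point? Does the number move with the kind of energy we quote? Does it move with the level, or with the medium?

To fix our terms, here the level is ωB97M-V/def2-TZVP//B3LYP-D3(BJ)/def2-SVP in the gas phase, energies are told in electronic energy and a barrier is measured from the reactant at its lowest located minimum, save where something else is named. Our starting number is a 44.0 kcal/mol barrier at ωB97M-V/def2-TZVP//B3LYP-D3(BJ)/def2-SVP in the gas phase, in electronic energy, above the reactant at its lowest located minimum.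

Now we walk through the kinds of energy, one at a time, for the same saddle point. Next on the board goes a 42.2 kcal/mol barrier at ωB97M-V/def2-TZVP//B3LYP-D3(BJ)/def2-SVP in the gas phase, in electronic energy with zero-point energy, above the reactant at its lowest located minimum. The enthalpy of activation is the enthalpy of the saddle point minus the enthalpy of the reactant, with the thermal energy of both and the pressure-volume term entering beside the electronic and zero-point energies. For this quantity we write a 42.2 kcal/mol barrier at ωB97M-V/def2-TZVP//B3LYP-D3(BJ)/def2-SVP in the gas phase, in enthalpy, above the reactant at its lowest located minimum. Free energy comes next, and we write a 42.2 kcal/mol barrier at ωB97M-V/def2-TZVP//B3LYP-D3(BJ)/def2-SVP in the gas phase, in free energy (harmonic, 1 atm), above the reactant at its lowest located minimum. With the low modes treated separately, the entry is a 42.2 kcal/mol barrier at ωB97M-V/def2-TZVP//B3LYP-D3(BJ)/def2-SVP in the gas phase, in free energy (low modes after Grimme, 1 atm), above the reactant at its lowest located minimum. A change of standard state gives a 42.2 kcal/mol barrier at ωB97M-V/def2-TZVP//B3LYP-D3(BJ)/def2-SVP in the gas phase, in free energy (harmonic, 1 M), above the reactant at its lowest located minimum. The final entry of this kind is a 42.2 kcal/mol barrier at ωB97M-V/def2-TZVP//B3LYP-D3(BJ)/def2-SVP in the gas phase, in free energy (low modes after Grimme, 1 M), above the reactant at its lowest located minimum.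

Now we keep the geometries and change the level. On the geometries optimised at B3LYP-D3(BJ)/def2-SVP, the saddle point's and those of the minima on both sides, the barrier in electronic energy above the reactant at its lowest located minimum in the gas phase comes to 42.4 kcal/mol at B3LYP-D3(BJ)/def2-SVP, 41.6 kcal/mol at B3LYP-D3(BJ)/6-31G(d), 40.0 kcal/mol at B3LYP-D3(BJ)/def2-TZVP, 41.1 kcal/mol at PBE0-D3(BJ)/def2-TZVP and 44.0 kcal/mol at ωB97M-V/def2-TZVP. Pair by pair, we can read these entries against the level that made the geometries. We begin with one pair: with B3LYP-D3(BJ)/def2-SVP as the reference, B3LYP-D3(BJ)/6-31G(d)//B3LYP-D3(BJ)/def2-SVP moves the barrier, counted from the reactant at its lowest located minimum, by no more than 0.8 kcal/mol, in electronic energy in the gas phase: the two values count as about the same. Next, with B3LYP-D3(BJ)/def2-SVP as the reference, B3LYP-D3(BJ)/def2-TZVP//B3LYP-D3(BJ)/def2-SVP gives a barrier, counted from the reactant at its lowest located minimum, that is 2.4 kcal/mol lower, in electronic energy in the gas phase. And for the other functional, with B3LYP-D3(BJ)/def2-SVP as the reference, PBE0-D3(BJ)/def2-TZVP//B3LYP-D3(BJ)/def2-SVP gives a barrier, counted from the reactant at its lowest located minimum, that is 1.3 kcal/mol lower, in electronic energy in the gas phase.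

What does a surrounding continuum do to the barrier? We take one solvent and two models: at B3LYP-D3(BJ)/def2-SVP, in electronic energy, a conductor-like polarizable continuum model of acetonitrile in place of the gas phase moves the barrier, counted from the reactant at its lowest located minimum, by 0.5 kcal/mol: the two values count as about the same. With the second model, at B3LYP-D3(BJ)/def2-SVP, in electronic energy, the SMD (solvation model based on density) continuum model of acetonitrile in place of the gas phase moves the barrier, counted from the reactant at its lowest located minimum, by 0.6 kcal/mol: the two values count as about the same. Turning to the other solvent, at B3LYP-D3(BJ)/def2-SVP, in electronic energy, a conductor-like polarizable continuum model of toluene in place of the gas phase moves the barrier, counted from the reactant at its lowest located minimum, by 0.3 kcal/mol: the two values count as about the same. Its second model completes the board: at B3LYP-D3(BJ)/def2-SVP, in electronic energy, the SMD (solvation model based on density) continuum model of toluene in place of the gas phase moves the barrier, counted from the reactant at its lowest located minimum, by 0.2 kcal/mol: the two values count as about the same.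

Where does the step lead? The step has a reaction energy of -10.4 kcal/mol at B3LYP-D3(BJ)/def2-SVP in the gas phase, in electronic energy, between the minima at the two ends of the path. It also has a reaction energy of -11.7 kcal/mol at ωB97M-V/def2-TZVP//B3LYP-D3(BJ)/def2-SVP in the gas phase, in electronic energy, between the minima at the two ends of the path.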